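On the left of `C[B@H-:8](c1ccco1)[N+:2](C)=[CH2:7]>>C[B:8](c1ccco1)[N:2](C)[CH3:7]`, B8 carries a methyl group, a furan ring bonded through a ring carbon, the hydrogen H8 and the nitrogen N2, and it bears the formal negative charge. N2 carries a methyl group and the formal positive charge, and its double bond runs to C7, a methylene end. On the right, both charges are gone, B8 has three substituents, and C7 has become a methyl group on N2, which now holds two methyl groups and B8. H8 must leave B8 and reach C7, and B8 and C7 are both neighbours of N2. The H8-C7 bond forms, the B8-H8 bond breaks, and C7-N2 drops to a single bond. As drawn, from left to right, this step is a hydride shift from boron to carbon in the Lewis adduct of a borane and an imine. The step starts from the Lewis adduct of the borane and the imine, and the B-N bond stays; the saddle point and the path are computed here for that adduct alone, in the gas phase.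

How high is the barrier for this shift, and what is the reaction energy? How far does each number differ from one level of theory to the next? The saddle point and the minima on both sides were optimised at B3LYP-D3(BJ)/def2-SVP in gas phase, and every other level here is a single point on those geometries. Unless something else is named, an energy here is an electronic energy at B3LYP-D3(BJ)/def2-SVP in the gas phase and a barrier is counted from the reactant at its lowest located minimum. For the passage of H8 from B8 to C7, the calculation gives a 30.3 kcal/mol barrier above the reactant at its lowest located minimum, in electronic energy at B3LYP-D3(BJ)/def2-SVP in the gas phase. The step as a whole comes to a -33.7 kcal/mol reaction energy between the reactant and the product, each at its lowest located minimum, in electronic energy at B3LYP-D3(BJ)/def2-SVP in the gas phase.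

The first comparison keeps the functional and changes the basis set. Single points on the same structures yield a 30.6 kcal/mol barrier above the reactant at its lowest located minimum, in electronic energy at B3LYP-D3(BJ)/def2-TZVP//B3LYP-D3(BJ)/def2-SVP in the gas phase. Those single points also yield a -31.9 kcal/mol reaction energy between the reactant and the product, each at its lowest located minimum, in electronic energy at B3LYP-D3(BJ)/def2-TZVP//B3LYP-D3(BJ)/def2-SVP in the gas phase. In electronic energy in the gas phase, the change from B3LYP-D3(BJ)/def2-SVP to B3LYP-D3(BJ)/def2-TZVP//B3LYP-D3(BJ)/def2-SVP moves the barrier, counted from the reactant at its lowest located minimum, by 0.3 kcal/mol: the two values count as about the same.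

Next in line stands B3LYP/6-31G(d). Its single points return a 30.8 kcal/mol barrier above the reactant at its lowest located minimum, in electronic energy at B3LYP/6-31G(d)//B3LYP-D3(BJ)/def2-SVP in the gas phase. For the step as a whole they return a -33.7 kcal/mol reaction energy between the reactant and the product, each at its lowest located minimum, in electronic energy at B3LYP/6-31G(d)//B3LYP-D3(BJ)/def2-SVP in the gas phase. In electronic energy in the gas phase, the change from B3LYP-D3(BJ)/def2-SVP to B3LYP/6-31G(d)//B3LYP-D3(BJ)/def2-SVP moves the barrier, counted from the reactant at its lowest located minimum, by 0.5 kcal/mol: the two values count as about the same.

The last level swaps the functional and keeps the basis set of the geometry's own level. Its single points return a 30.0 kcal/mol barrier above the reactant at its lowest located minimum, in electronic energy at ωB97X-D/def2-SVP//B3LYP-D3(BJ)/def2-SVP in the gas phase. The step as a whole comes to a -34.9 kcal/mol reaction energy between the reactant and the product, each at its lowest located minimum, in electronic energy at ωB97X-D/def2-SVP//B3LYP-D3(BJ)/def2-SVP in the gas phase. In electronic energy in the gas phase, the change from B3LYP-D3(BJ)/def2-SVP to ωB97X-D/def2-SVP//B3LYP-D3(BJ)/def2-SVP moves the barrier, counted from the reactant at its lowest located minimum, by 0.3 kcal/mol: the two values count as about the same.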